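What has to be made and what has to be broken in `C[C:10]1=[C:7](Oc2ccccc2)[CH2:6][CH:1]=[CH:2][CH2:3]1>>C[c:10]1[c:7](Oc2ccccc2)[cH:6][cH:1][cH:2][cH:3]1.[H][H]`? H6-H3 forms, while H6-C6 and C3-H3 break. As drawn, from left to right, this step is a loss of dihydrogen from a cyclohexa-1,4-diene to an arene.

Before any number, what do the structures themselves say? The reactant `C[C:10]1=[C:7](Oc2ccccc2)[CH2:6][CH:1]=[CH:2][CH2:3]1` holds a six-membered ring of carbons. C10 bears the methyl group and C7 bears the phenoxy group. C6 gives up H6 and C3 gives up H3, and these two carbons are joined through C1 and C2 on one side and through C7 and C10 on the other. The products are `Cc1ccccc1Oc1ccccc1`, which keeps both groups on its ring, and `[H][H]`. The two hydrogens start on different ring carbons and end bonded to each other, and that leaves questions open. How high is the saddle point between these structures? How far does that number differ from level to level?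

The saddle point and the minima on both sides were optimised at B3LYP-D3(BJ)/def2-SVP, and each other level named here is a single point on those geometries. The level is B3LYP-D3(BJ)/def2-SVP in the gas phase and the energies are given in electronic energy, unless something else is named; a barrier is counted from the reactant at its lowest located minimum.

A careful reader first wants to know what a change of level does to the barrier. Set against B3LYP-D3(BJ)/def2-SVP, M06-2X/6-311+G(d,p)//B3LYP-D3(BJ)/def2-SVP raises the barrier, counted from the reactant at its lowest located minimum, by 4.7 kcal/mol, both in electronic energy in the gas phase. The same question goes to the remaining level. Set against B3LYP-D3(BJ)/def2-SVP, ωB97X-D/def2-SVP//B3LYP-D3(BJ)/def2-SVP raises the barrier, counted from the reactant at its lowest located minimum, by 5.0 kcal/mol, both in electronic energy in the gas phase.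

A shift still names no height, so what are the barriers themselves? On the geometries optimised at B3LYP-D3(BJ)/def2-SVP, the saddle point's and those of the minima on both sides, the barrier in electronic energy above the reactant at its lowest located minimum in the gas phase comes to 48.3 kcal/mol at B3LYP-D3(BJ)/def2-SVP, 53.0 kcal/mol at M06-2X/6-311+G(d,p) and 53.4 kcal/mol at ωB97X-D/def2-SVP.

One quantity stays open: what lies between the two sides once the molecules have parted and relaxed? The level of the geometries gives a reaction energy in electronic energy between the separate, relaxed molecules of the two sides at B3LYP-D3(BJ)/def2-SVP in the gas phase that comes to 0.3 kcal/mol. Next in the same order comes a reaction energy in electronic energy between the separate, relaxed molecules of the two sides at M06-2X/6-311+G(d,p)//B3LYP-D3(BJ)/def2-SVP in the gas phase that comes to 2.4 kcal/mol. The third level brings a reaction energy in electronic energy between the separate, relaxed molecules of the two sides at ωB97X-D/def2-SVP//B3LYP-D3(BJ)/def2-SVP in the gas phase that comes to 5.1 kcal/mol.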